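Notes to self, starting from the drawing and the groups on its reacting atoms: `CO[C:5](=[S:7])[O:2][c:6]1ccc(N(C)C(C)=O)cc1>>CO[C:5]([S:7][c:6]1ccc(N(C)C(C)=O)cc1)=[O:2]`. As drawn, from left to right, this step is a 1,3 shift of an aryl group from oxygen to sulfur in O-aryl thiono compounds. The reactant is a thionocarbonate. C5 is its central carbon and carries three groups: a methoxy group through a single bond to oxygen, S7 through a double bond, and O2 through a single bond. O2 is the bridging atom, bonded to C5 on one side and to the ring carbon C6 on the other. C6 has two ring carbons as neighbours, and each of those bears a hydrogen and nothing else. In the para position to C6 stands an amide nitrogen with a methyl group and an acetyl group on it. S7 is terminal in the reactant, bonded to C5 alone. C6-S7 forms, linking the sulfur to the ring carbon. C6-O2 breaks. O2-C5 rises to a double bond, and C5-S7 drops to a single bond. The product is a thiolcarbonate: C6 now bears sulfur where it bore oxygen, S7 bridges C6 and C5, and C5 is a carbonyl carbon with O2 as its carbonyl oxygen. The geometries come from B3LYP-D3(BJ)/def2-SVP; the barriers, electronic energies in the gas phase, count from the reactant at its lowest located minimum. The barrier of this step: 43.6 kcal/mol at B3LYP-D3(BJ)/def2-SVP; 45.1 kcal/mol at ωB97M-V/def2-TZVP; the move, +1.5 kcal/mol. The moves of 253 steps computed alike in its class have the median +1.6 kcal/mol; between +1.0 kcal/mol and +2.2 kcal/mol fall eight of ten moves: this step lies inside that span. Take the barrier at B3LYP-D3(BJ)/def2-SVP of a next step computed alike and add the median of its class; the barrier at ωB97M-V/def2-TZVP should lie within 0.6 kcal/mol of that: in eight of ten cases or more a counted step stayed within the allowance. Before anything is added, this step's two barriers stand 1.5 kcal/mol apart; the sum with the median, 45.2 kcal/mol, is 0.1 kcal/mol off, within the allowance. This step is itself among the 253 steps counted.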